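Question: how does the open chain `N/C=C/C=C(O)O` close to the ring `NC1C=CC1(O)O`, where on the path does the transition state lie, and how high is the barrier?

Start with the groups on the reacting atoms. In the labelled reactant `N/[CH:2]=[CH:6]/[CH:9]=[C:1](O)O` the chain of four carbons runs C2, C6, C9, C1. C2 is one end of the chain and carries the amino group and one hydrogen. C1 is the other end and carries two hydroxyl groups. C6 and C9 are the inner carbons, each with one hydrogen. In the labelled product `N[CH:2]1[C:1](O)(O)[CH:9]=[CH:6]1` the same four carbons make up a ring, and the amino group and the two hydroxyl groups now stand on neighbouring ring carbons.

Next, the bonds. C1-C2 forms, and this is the only new bond. C1-C9 drops to a single bond. C9-C6 rises to a double bond. C2-C6 drops to a single bond. At the transition state the reacting atoms form a ring of four atoms.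

What would one expect from the structures alone? The forecaster reasoned that the new bond should form while the double bonds shift in the same event. It saw nothing that would suggest an intermediate, so it expected the path to run in one stage. The forecaster argued that the chain would give up its conjugation on closing, and that the amino group would give up its share in that conjugation as well. It thought the small ring should lie above the open chain in energy. On this reasoning the forecaster expected a late transition state, with the chain ends already close to each other. The forecaster judged that the groups on the two ends might polarise the chain and ease the closure somewhat, but that the cost of closing would remain.

Now follow the path from the reactant end. Two conventions come in here: energies are given in electronic energy at B3LYP-D3(BJ)/def2-SVP in the gas phase, unless something else is named, and a barrier is counted from the minimum at the reactant end of the path. Also, by bond order is meant the Wiberg bond order in the IAO basis, by charge the IAO charge.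

The thing to look at throughout is the distance between the two chain ends. At the start of the bond changes, at 2% of the stretch of the path in which the bonds change the electronic energy at B3LYP-D3(BJ)/def2-SVP in the gas phase is 27.7 kcal/mol above the minimum at the reactant end of the path, with C1-C2 at 2.51 Å (bond order 0.10).

Where is the top of the path? The calculation places a 40.3 kcal/mol barrier in electronic energy above the minimum at the reactant end of the path at B3LYP-D3(BJ)/def2-SVP in the gas phase. On the same geometries the second method yields a 40.1 kcal/mol barrier in electronic energy above the minimum at the reactant end of the path at ωB97M-V/def2-TZVP//B3LYP-D3(BJ)/def2-SVP in the gas phase. As to the height, the blind forecast of 40.0 kcal/mol for the barrier in electronic energy above the minimum at the reactant end of the path at B3LYP-D3(BJ)/def2-SVP in the gas phase came out 0.3 kcal/mol too low, which counts as a hit.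

The location of the top is a separate matter: the transition state lies at 51% of the stretch of the path in which the bonds change. The blind forecast that the transition state would be late does not hold: judged by how far the bond changes have come, the transition state is central.

Beyond the top, look again at the two chain ends, on the way to the ring: at 76% of the stretch of the path in which the bonds change the electronic energy at B3LYP-D3(BJ)/def2-SVP in the gas phase is 31.7 kcal/mol above the minimum at the reactant end of the path, with C1-C2 at 1.86 Å (bond order 0.73).

On the course of the path as a whole, the blind forecast that the path would run in one stage holds: the path has a single stage.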